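Start with the groups on the reacting atoms in the step as drawn, `C/[CH:3]=[C:8](C)/[CH:5]=[CH:9]/N>>C[C@H:3]1[C@H:9](N)[CH:5]=[C:8]1C`. The class of this step gathers steps that start from one molecule, drawn from a public data set and recomputed alike, in each of which, as here, a carbon-carbon bond forms, a carbon-carbon single bond becomes a double bond and two carbon-carbon double bonds become single bonds. The class takes in which changing bonds share an atom and leaves out all else in a structure; in size the members go up to 10 non-hydrogen atoms.

An amino group sits on C9 and a methyl group on C3, the two end carbons of the diene `C/[CH:3]=[C:8](C)/[CH:5]=[CH:9]/N`, and each of these carbons also bears one hydrogen. The inner carbons are C8, which bears a second methyl group, and C5, which bears one hydrogen. The chain runs C3, C8, C5, C9, with double bonds at C8-C3 and C5-C9 and a single bond at C8-C5. In the step, C9-C3 forms and joins the two ends of the chain. C8-C3 drops to a single bond, C5-C9 drops to a single bond, and C8-C5 rises to a double bond. At the saddle point the reacting atoms C3, C8, C5 and C9 form a ring of four atoms. The product, `C[C:8]1=[CH:5][C@@H:9](N)[C@@H:3]1C`, is a cyclobutene, with a new ring of four carbons that holds one double bond. C9, with its amino group and hydrogen, and C3, with its methyl group and hydrogen, are now neighbouring stereocentres, and C8, with its methyl group, and C5, with its hydrogen, are the two carbons of the double bond.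

Counted from the minimum at the reactant end of the path: electronic energies, gas phase, geometries from B3LYP-D3(BJ)/def2-SVP throughout. This step's barrier is 34.6 kcal/mol at B3LYP-D3(BJ)/def2-SVP and 34.9 kcal/mol at ωB97M-V/def2-TZVP: it moves by +0.3 kcal/mol. Of its class 388 steps are computed alike: for them that move has a median of +1.2 kcal/mol, and eight of ten lie between -0.1 kcal/mol and +2.5 kcal/mol: this step lies inside that span. A median move of +1.2 kcal/mol is less than the scatter around it: the allowance counts for more than the median; what carries over to a next step computed alike is the barrier at B3LYP-D3(BJ)/def2-SVP plus the class's median, with an allowance of 1.3 kcal/mol, as an estimate of the barrier at ωB97M-V/def2-TZVP: it held in eight of ten or more of these steps. Taken as it is, this step's barrier at B3LYP-D3(BJ)/def2-SVP misses the one at ωB97M-V/def2-TZVP by 0.3 kcal/mol; once the median is added the distance is 0.9 kcal/mol (the sum: 35.8 kcal/mol): within the allowance; here the barrier at B3LYP-D3(BJ)/def2-SVP taken as it is lies nearer than the sum. This step is itself among the 388 steps counted.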